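`CC(C)(C)[C:3]1=[C:8](Cl)[CH2:6][S:5](=O)(=O)[CH2:9]1`

The bonds at stake are C6-S5, C9-S5, C6-C8, C3-C9 and C8-C3, all in the reaction `CC(C)(C)[C:3]1=[C:8](Cl)[CH2:6][S:5](=O)(=O)[CH2:9]1>>CC(C)(C)[C:3]([C:8](Cl)=[CH2:6])=[CH2:9].O=[S:5]=O`. As drawn, from left to right, this step is a cheletropic loss of sulfur dioxide from a 3-sulfolene to a diene.

What is the starting molecule? It is a five-membered ring of four carbons and one sulfur. S5 is bonded to C6 and to C9, C6 to C8, C8 to C3, and C3 to C9. The sulfur carries two oxygens, each joined to it by a double bond, and the ring holds one carbon-carbon double bond, between C3 and C8.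

What sits on the ring carbons? C3 bears a tert-butyl group and C8 bears a chlorine atom, and neither of these two carbons carries a hydrogen. C6 and C9 are methylene carbons with two hydrogens each. Each of them stands between the sulfur and one carbon of the double bond: C6 beside the chlorine-bearing C8, C9 beside the tert-butyl-bearing C3.

Which bonds are lost? C6-S5 and C9-S5 break in the same step. The sulfur departs with its two oxygens as sulfur dioxide, `O=S=O`.

What becomes of the four ring carbons that remain? C6-C8 rises to a double bond, C3-C9 rises to a double bond, and C8-C3 drops to a single bond. The open-chain diene `[CH2:6]=[C:8](Cl)[C:3](=[CH2:9])C(C)(C)C` has no ring: C8 now bears the chlorine and the methylene end C6, and C3 bears the tert-butyl group and the methylene end C9.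

Which bonds stay as drawn? The two sulfur-oxygen bonds, the bond from C8 to chlorine and the bond from C3 to the tert-butyl group stand unaltered on both sides, and every hydrogen stays on its carbon.

Electronic energies in the gas phase, barriers from the reactant at its lowest located minimum; both levels on geometries from B3LYP-D3(BJ)/def2-SVP.

Between M06-2X/def2-TZVP and ωB97M-V/def2-TZVP this step's barrier moves by +2.0 kcal/mol: from 34.9 kcal/mol to 36.9 kcal/mol. Eight of ten of the 477 steps of its class computed alike show a move between +1.7 kcal/mol and +2.7 kcal/mol, with a median of +2.1 kcal/mol: this step lies inside that span. A next step of this class computed alike: its barrier at M06-2X/def2-TZVP plus the class's median, give or take 0.6 kcal/mol, is what to expect at ωB97M-V/def2-TZVP: it held in eight of ten or more of these steps. On this step itself 34.9 kcal/mol with the median added gives 37.0 kcal/mol, 0.1 kcal/mol from the 36.9 kcal/mol at ωB97M-V/def2-TZVP: within that allowance.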